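How high is the barrier when the two rings of this molecule turn through each other's plane? Here is the molecule, a note's worth of shape to work through: `[F:11][C:5]([F:2])([c:1]1cc(c[cH:9][c:10]1-[c:7]1[n:3]c(c(NC(CC)CC)n[c:8]1[CH2:6]C)OC)OC)F`. One ring is a pyrazine, the other a benzene ring, and the single bond C7-C10 joins them. OrbMol v2 (a neural network potential) gave the energies and geometries. The pyrazine also carries a methoxy group on the carbon bonded to N3, and on the next carbon an amino group whose nitrogen holds a carbon with a pair of ethyl arms. Those groups sit on the far edge of the ring, away from the axis. The benzene ring has a methoxy group on the carbon opposite C10, on the line of the axis itself. The step is the passage of two linked aromatic rings through a common plane. Of the four atoms beside the axis, N3 is bare, C8 bears a methylene carbon, C9 bears a hydrogen and C1 bears a trifluoromethyl group. That methylene carbon belongs to an ethyl group on the pyrazine. Going through the plane brings C8 past C9 and N3 past C1.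

How far from the plane do the rings stand at either end? Which atoms come in tightest on each edge as the rings line up? Does the bond between the rings stretch? Does the trifluoromethyl group sit still?

At the transition state the twist of one ring against the other comes to 2°; it is about 60° in the form it leaves and about 70° in the form it reaches. The torsion angle C8-C7-C10-C1 is 178° at the saddle. At the saddle point, where C8 meets C9, H6···H9 is down to 1.76 Å. Where N3 passes C1, the nearest approach is N3···F11 at 2.65 Å. The potential imitates ωB97M-V in def2-TZVPD. At the saddle point C7-C10 comes to 1.50 Å; it is 1.49 Å in the form it leaves and 1.49 Å in the form it reaches. C1-C5 turns as well on the way: the torsion C10-C1-C5-F2 is -174° in the transition state. The scale is gas-phase electronic energy, from the first minimum. The turn passes over a saddle point 13.1 kcal/mol above the start. One initial conformer underlies the barrier. The end lies at 0.2 kcal/mol against the start, which counts as level. A second flat form, C8 beside C1, was left out.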